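How does this ring come apart, and how far is the barrier of the step corrected?

Read the groups off the drawing in `C[C:7]1=[C:2](Cl)[CH2:9][O:5][C:6](=O)[CH2:1]1>>C[C:7]([C:2](Cl)=[CH2:9])=[CH2:1].O=[C:6]=[O:5]`: C7 bears a methyl group, its neighbour C2 bears a chlorine atom, and C6 bears a carbonyl oxygen. As drawn, from left to right, this step is a retro-hetero-Diels-Alder loss of carbon dioxide from a 3,6-dihydro-2-pyranone to a diene.

Now go round the reactant, `C[C:7]1=[C:2](Cl)[CH2:9][O:5][C:6](=O)[CH2:1]1`. Its ring holds six atoms, five carbons and the oxygen O5. C7 and C2 are the two carbons of the ring's double bond. C2 is bonded to the methylene carbon C9, C9 to O5, O5 to the carbonyl carbon C6, C6 to the methylene carbon C1, and C1 to C7. C1 and C9 carry nothing beyond their two hydrogens each. So the two methylene carbons stand on either side of the ring's double bond, and O5 and C6 form the stretch of the ring between them.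

Two bonds break: C1-C6 and C9-O5. Each of them has a methylene carbon at one end. No bond forms between atoms that were apart in the reactant. The other changes stay between neighbours: C1-C7 rises to a double bond, C2-C9 rises to a double bond, O5-C6 rises to a double bond, and C7-C2 drops to a single bond.

What is new in the diene `[CH2:1]=[C:7](C)[C:2](=[CH2:9])Cl` is its pair of methylene ends, C1 on C7 and C9 on C2, with the methyl group on C7 and the chlorine atom on C2. O5 and C6 end up in carbon dioxide, `O=[C:6]=[O:5]`, where C6 now bears two double bonds to oxygen. Neither product has a ring.

Both barriers count from the reactant at its lowest located minimum, at B3LYP-D3(BJ)/def2-SVP in the gas phase, with geometries and harmonic frequencies of that level; in this class one molecule passes through the saddle point. Vibrations keep half a quantum each even at absolute zero: the zero-point energy; its change on the way to the saddle point goes into the barrier. A correction of -2.6 kcal/mol leads from 41.3 kcal/mol in electronic energy to 38.7 kcal/mol with zero-point energy. In the 491 reactions counted for this class the median correction is -2.5 kcal/mol, four in five from -2.8 kcal/mol to -2.1 kcal/mol. For a further reaction of the class: its electronic barrier less 2.5 kcal/mol, margin 0.4 kcal/mol: enough in at least four of five counted reactions. For this reaction the median correction gives 38.8 kcal/mol, the computed barrier 38.7 kcal/mol: a gap of 0.1 kcal/mol, inside the margin.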